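Look at the starting molecule, `C=[CH:5][C:8]#[C:4][NH2:9]`, and read the groups off the drawing. An amino group sits on C4, C4 is triply bonded to C8, and C8 carries a vinyl group whose inner carbon is C5. That inner carbon bears H5. In the labelling of the other path, `[C:8](#[C:4][NH2:9])[CH:5]=[CH2:3]`, the outer methylene carbon of the vinyl group is C3.

Which ways can this skeleton go? On path 1, `C=[CH:5][C:8]#[C:4][NH2:9]>>C=[C:5]=[CH:8][C-:4]=[NH2+:9]`, C5-H5 breaks and C8-H5 forms, and you arrive at an allene with a formally negative C4 next to a formally positive nitrogen. On path 2, `[C:8](#[C:4][NH2:9])[CH:5]=[CH2:3]>>[C:8]1([C-:4]=[NH2+:9])=[CH:5][CH2:3]1`, C3-C8 forms. That closes a three-membered carbon ring with one double bond in it, and the same charged pair of C4 and N9 hangs on the ring. You see that both drawn products share this end of the molecule, and that the triple bond is gone in both.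

What would one say from the drawings alone? The forecaster reasoned that the amino group would serve both routes alike and so would not tell them apart. It thought that the hydrogen shift would be costly yet would leave the heavy atoms nearly where they are and would end in an open cumulene. The ring closure, in the forecaster's view, would have to bend the vinyl group onto the alkyne and would carry the full burden of a small unsaturated ring into its saddle point. The forecaster expected that path 1 would have the lower barrier, and that the ring closure would lie above it by a clear margin.

A word on conventions: energies are given in electronic energy at ωB97M-V/def2-TZVP//B3LYP-D3(BJ)/def2-SVP in the gas phase, unless something else is named, and a barrier is counted from the minimum at the reactant end of the path. The blind forecast that path 1 would have the lower barrier does not hold: the barrier in electronic energy above the minimum at the reactant end of the path at ωB97M-V/def2-TZVP//B3LYP-D3(BJ)/def2-SVP in the gas phase on path 1, 69.5 kcal/mol, is higher than that on path 2, 53.9 kcal/mol. On the size of the gap, the blind forecast of 10.0 kcal/mol for the gap by which path 1 would lie below the other, both barriers taken in electronic energy above the minimum at the reactant end of the path at ωB97M-V/def2-TZVP//B3LYP-D3(BJ)/def2-SVP in the gas phase, came out 25.6 kcal/mol too large.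

Now follow each path to its saddle point. In the optimised structure of the hydrogen shift you find C8-H5 at 1.27 Å and C5-H5 at 1.40 Å at the transition state of path 1, and the transition state of path 1 is central. For the ring closure the calculation finds C3-C8 measuring 1.82 Å at the transition state of path 2, and the transition state of path 2 is late.

How do the two barriers compare from the common zero? In the calculation, the barrier in electronic energy above the minimum at the reactant end of the path at ωB97M-V/def2-TZVP//B3LYP-D3(BJ)/def2-SVP in the gas phase of path 2 lies 15.6 kcal/mol below that of path 1. The computed verdict is that path 2 is favoured over path 1, of the paths computed. The product sides differ too: the reaction energy in electronic energy between the minima at the two ends of the path at ωB97M-V/def2-TZVP//B3LYP-D3(BJ)/def2-SVP in the gas phase on path 2, 41.8 kcal/mol, is higher than that on path 1, 23.8 kcal/mol.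

Both paths make their new bond at C8. For what comes next, bond orders are Wiberg bond orders in the IAO basis and charges are IAO charges, at B3LYP-D3(BJ)/def2-SVP. Set side by side, the charge on C8 at the transition state of path 1, -0.20 e, is more negative than that at the transition state of path 2, -0.04 e. Does the charge on C8 go along with the barrier here?

In this pair the lower barrier in electronic energy above the minimum at the reactant end of the path at ωB97M-V/def2-TZVP//B3LYP-D3(BJ)/def2-SVP in the gas phase goes with the less negative charge on C8 at the transition state.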